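Three methyl groups stand on or next to the reacting atoms of the step `C/[N:3]=[C:1](C)/[CH:6]=[C:7](/C)[O:4][C:8](=O)c1cccnc1>>C[N:3](/[C:1](C)=[CH:6]\[C:7](C)=[O:4])[C:8](=O)c1cccnc1`: one on N3, one on C1 and one on C7. Between C1 and C7 lies C6, which carries one hydrogen and no other group. O4 links C7 to C8, and C8 is the carbonyl carbon of an ester group whose other substituent is a pyridine ring, attached through a ring carbon one atom removed from the ring nitrogen. Read along the chain, the reactant runs N3, C1, C6, C7, O4, C8. It holds an imine double bond between N3 and C1 and a carbon-carbon double bond between C6 and C7, and the ester is an enol ester. N3 has two carbon neighbours in the reactant: the methyl carbon and C1.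

In the product, N3 has three carbon neighbours: the methyl carbon, C1 and C8. C8 has left O4, so the ester has become an amide, with the carbonyl oxygen and the pyridine ring still on C8. O4 now stands on C7 alone, as a ketone oxygen. N3-C8 forms and O4-C8 breaks. The acyl group has thus passed from oxygen to nitrogen along the chain. The double bonds change places as well: C1-C6 rises to a double bond and C7-O4 rises to a double bond, while N3-C1 drops to a single bond and C6-C7 drops to a single bond. The pyridine ring and the three methyl groups stay on the atoms that bore them. What remains is the height of the saddle point that separates these two structures.

Each number in a solvent rests on single points at the gas-phase geometries, in electronic energy at B3LYP-D3(BJ)/def2-SVP, and is set against the gas phase; the barrier is counted from the minimum at the reactant end of the path; up to 0.5 kcal/mol counts as about the same. In the calculation, the passage of C8 from O4 to N3 has a barrier of 5.6 kcal/mol in the gas phase. The conductor-like model lowers the barrier by 2.6 kcal/mol in acetonitrile and lowers it by 1.4 kcal/mol in toluene. SMD lowers the barrier by 2.4 kcal/mol in acetonitrile and lowers it by 1.3 kcal/mol in toluene. The conductor-like model and SMD lie within 0.5 kcal/mol of each other in the barrier, for each solvent. Charges are IAO charges. The labelled atoms are N3 and C1 of the imine unit, C6 and C7 of the carbon-carbon double bond, O4 of the ester link and C8 of the acyl group; N3-C8 forms, O4-C8 breaks, C1-C6 rises to a double bond, C7-O4 rises to a double bond, N3-C1 drops to a single bond and C6-C7 drops to a single bond. At the transition state the labelled atoms bear about as much charge, signs aside, as at the reactant end of the path. Of every 100 steps computed alike whose labelled atoms bear about as much charge, signs aside, at the transition state, acetonitrile in the conductor-like model lowers the barrier in 48, leaves it about the same in 35 and raises it in 17: this step is one of the 48 with the lower barrier; in SMD acetonitrile lowers this step's barrier.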